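`Fc1cc(F)cc(-c2cc[c:8]([N:5]=[N+:9]=[N-:4])[n:7]c2)c1`

A: N7-N4 is the one bond to be made and none has to be broken, as drawn in `Fc1cc(F)cc(-c2cc[c:8]([N:5]=[N+:9]=[N-:4])[n:7]c2)c1>>Fc1cc(F)cc(-c2cc[c:8]3[n:5][n:9][n:4][n:7]3c2)c1`.

B: Walk me through the left side. Which atom is which?

A: N7 is the nitrogen of the six-membered ring, and it is bonded to C8. C8 carries the azide chain, which runs N5, N9, N4, with N4 at its open end. The phenyl ring with its two fluorines is attached at the carbon para to C8.

B: And the right side of the arrow?

A: The azide chain is gone as a chain. A five-membered ring now stands fused to the six-membered ring, and it holds four nitrogens and one carbon. Its atoms are C8, N5, N9, N4 and N7.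

B: What do you call the step?

A: As drawn, from left to right, this step is an azide-tetrazole ring closure.

B: C8-N5 and N9-N4 are bonded on both sides of the drawing, so the atoms of the chain stay linked in the same sequence.

A: N7-N4 closes the five-membered ring.

B: What stays open is the place of the transition state and the height of the climb. Tell me how the numbers are counted before we go on.

A: The level is B3LYP-D3(BJ)/def2-SVP in the gas phase and the energies are given in electronic energy, unless something else is named; a barrier is counted from the minimum at the reactant end of the path. The bond orders are of Wiberg's kind, in the IAO basis.

B: Take N7-N4 on the way up. How far apart are N7 and N4 at a point on the climb?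

A: At 24% of the stretch of the path in which the bonds change the electronic energy at B3LYP-D3(BJ)/def2-SVP in the gas phase is 18.9 kcal/mol above the minimum at the reactant end of the path, with N7-N4 at 2.22 Å (bond order 0.22).

B: Where does the transition state lie?

A: The transition state comes at 48% of the stretch of the path in which the bonds change, and judged by how far the bond changes have come, the transition state is early.

B: How high is it?

A: The saddle point carries a 20.9 kcal/mol barrier in electronic energy above the minimum at the reactant end of the path at B3LYP-D3(BJ)/def2-SVP in the gas phase. The second method gives a 20.4 kcal/mol barrier in electronic energy above the minimum at the reactant end of the path at ωB97M-V/def2-TZVP//B3LYP-D3(BJ)/def2-SVP in the gas phase.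

B: In how many stages does the path run?

A: The path runs in one stage.

B: And N7-N4 a little further along?

A: At 50% of the stretch of the path in which the bonds change the electronic energy at B3LYP-D3(BJ)/def2-SVP in the gas phase is 20.9 kcal/mol above the minimum at the reactant end of the path, with N7-N4 at 1.96 Å (bond order 0.47). At 50% of that stretch the path is not yet at its end: the energy there lies 18.7 kcal/mol above the minimum at the product end of the path. The calculation gives a 2.2 kcal/mol reaction energy in electronic energy between the minima at the two ends of the path at B3LYP-D3(BJ)/def2-SVP in the gas phase. This step's reaction energy is better taken from ωB97M-V/def2-TZVP, which on the same geometries gives -3.6 kcal/mol. In electronic energy the step is therefore downhill, not uphill.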